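Both reactions start from the same azide, `N#CC[N:7]=[N+:6]=[N-:3]`, in which N7 carries a cyanomethyl group and N3 is the bare end of the chain of three nitrogens. The alkene is what differs. In the acetyl member it is `[CH2:8]=[C:1](C)C(C)=O`, and in the methyl member it is `[CH2:8]=[C:1](C)C`. C8 is a plain methylene end in both, and C1 carries one methyl group in both. The group that varies, an acetyl or a second methyl, sits directly on C1, an atom that gains a bond. Two bonds form, N7-C1 and N3-C8, and C1-C8 and N6-N7 each drop to a single bond.

The forecaster reasoned that the cyano group would pull electron density out of the azide and make N7 a better electrophile, probably mistaking N7 for the electrophilic end, which in an azide is the terminal nitrogen, N3. From that premise it reasoned, probably wrongly, that the methyl member would have to rely on the azide taking up density at N7 from C1; the usual picture has C8 giving density to N3. The forecaster argued that the carbonyl of the acetyl member should lower the empty orbital of the alkene and put a large coefficient on C8. That should give N3 a second bonding interaction that the methyl member would lack. The forecaster judged the extra room taken by the acetyl group to be a minor cost. The forecaster concluded that the acetyl member would have the lower barrier, and it guessed a size for the gap.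

Energies are given in electronic energy at ωB97M-V/def2-TZVP//B3LYP-D3(BJ)/def2-SVP in the gas phase, unless something else is named, and a barrier is counted from the separated molecules. Turning to the two barriers, the blind forecast that the acetyl member would have the lower barrier holds: the barrier in electronic energy above the separated molecules at ωB97M-V/def2-TZVP//B3LYP-D3(BJ)/def2-SVP in the gas phase for the methyl member, 18.9 kcal/mol, is higher than that for the acetyl member, 15.9 kcal/mol. From one member to the other, the barrier in electronic energy above the separated molecules at ωB97M-V/def2-TZVP//B3LYP-D3(BJ)/def2-SVP in the gas phase of the acetyl member lies 3.0 kcal/mol below that of the methyl member. The blind forecast of 2.5 kcal/mol for the gap by which the acetyl member would lie below the other, both barriers taken in electronic energy above the separated molecules at ωB97M-V/def2-TZVP//B3LYP-D3(BJ)/def2-SVP in the gas phase, came out 0.5 kcal/mol too small, which counts as a hit.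

Now the transition state of each member. For the bonds, bond orders are Wiberg bond orders in the IAO basis, at B3LYP-D3(BJ)/def2-SVP. The group on C1 is where the change was made. The bond to ask about next is N7-C1, and then N3-C8 at the methylene end. How far has each come in the two members? The two members are about the same in the mean share of their change in bond order that the two forming bonds have made, the share of its change in bond order that N7-C1 has made, the share of its change in bond order that N3-C8 has made and the synchronicity, all at the transition state. Along the path, the transition state is early in both members.

The step ends at `CC(=O)[C@@]1(C)CN=NN1CC#N` for the acetyl member and at `CC1(C)CN=NN1CC#N` for the methyl member. For these two products, the reaction energy in electronic energy between the separate, relaxed molecules of the two sides at ωB97M-V/def2-TZVP//B3LYP-D3(BJ)/def2-SVP in the gas phase for the acetyl member, -30.9 kcal/mol, is higher than that for the methyl member, -32.7 kcal/mol. One further comparison of the two barriers closes the account: the barrier in electronic energy above the separated molecules at B3LYP-D3(BJ)/def2-SVP in the gas phase for the methyl member, 12.2 kcal/mol, is higher than that for the acetyl member, 9.0 kcal/mol.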